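`Cl[C:1]#[N+:5][N-:7]c1ccccc1.C[C:6](C)=[CH2:4]`

The one change sits on the alkene: one of the two methyl groups on C6 of `C=C(C)C` is swapped for a methylsulfonyl group, giving `C=C(C)S(C)(=O)=O`. The partner is `Cl[C:1]#[N+:5][N-:7]c1ccccc1` in both reactions, with C1, N5 and N7 in a row, chlorine on C1 and a phenyl ring on N7. With labels, the methyl member runs `Cl[C:1]#[N+:5][N-:7]c1ccccc1.C[C:6](C)=[CH2:4]>>C[C:6]1(C)[C:1](Cl)=[N:5][N:7](c2ccccc2)[CH2:4]1`, and the methylsulfonyl member runs `Cl[C:1]#[N+:5][N-:7]c1ccccc1.CS(=O)(=O)[C:6](C)=[CH2:4]>>CS(=O)(=O)[C@@:6]1(C)[C:1](Cl)=[N:5][N:7](c2ccccc2)[CH2:4]1`.

Go through the drawings atom by atom. C1-C6 forms, N7-C4 forms, C1-N5 goes from a triple to a double bond, and C6-C4 drops to a single bond. The atoms C6, C1, N5, N7 and C4 close up into a five-membered ring, as drawn in `C[C:6]1(C)[CH2:4][N:7](c2ccccc2)[N:5]=[C:1]1Cl` and `C[C@@:6]1(S(C)(=O)=O)[CH2:4][N:7](c2ccccc2)[N:5]=[C:1]1Cl`. The swapped group stands directly on an atom that gains a bond, and C4, the methylene end, is the neighbour of that atom.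

Three questions come out of that. What happens to the barrier? What happens at C6, where the group sits? And what happens at the other end of the alkene, at C4?

What follows is electronic energy at ωB97M-V/def2-TZVP on geometries from B3LYP-D3(BJ)/def2-SVP in the gas phase, with each barrier counted from the separated molecules, wherever nothing else is named. For this swap, from the methyl member to the methylsulfonyl member the barrier in electronic energy above the separated molecules at ωB97M-V/def2-TZVP//B3LYP-D3(BJ)/def2-SVP in the gas phase goes down by 6.0 kcal/mol, from 5.6 kcal/mol to -0.4 kcal/mol.

Turning to the transition state of each member, the charges are IAO charges and the bond orders are of Wiberg's kind, in the IAO basis, at B3LYP-D3(BJ)/def2-SVP. The transition state is early in both members.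

The group stands on C6. The next bond to ask about is C1-C6, the new bond that ends on that atom. The optimised structures have lengths of 2.39 Å for C1-C6 and 2.49 Å for N7-C4 at the transition state of the methyl member and lengths of 2.37 Å for C1-C6 and 2.39 Å for N7-C4 at the transition state of the methylsulfonyl member. The two members are about the same in the C1-C6 distance, the charge on C1, the charge on N7 and the charge on C4, all at the transition state.

Now the other new bond, N7-C4, at the methylene end. N7-C4 at the transition state of the methyl member, 2.49 Å, is longer than that bond at the transition state of the methylsulfonyl member, 2.39 Å. Which of the two new bonds has come further in the methylsulfonyl member? N7-C4 and C1-C6 are about equally far along at the transition state of the methylsulfonyl member.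

Then the atom that carries the swapped group, C6. What charge sits on it at the transition state? The charge on C6 at the transition state of the methylsulfonyl member, -0.21 e, is more negative than that at the transition state of the methyl member, 0.04 e.

Where does the step end? Both members close the ring. The reaction energy in electronic energy between the separate, relaxed molecules of the two sides at ωB97M-V/def2-TZVP//B3LYP-D3(BJ)/def2-SVP in the gas phase for the methylsulfonyl member, -74.4 kcal/mol, is higher than that for the methyl member, -75.9 kcal/mol.

Does the N7-C4 distance at the transition state go along with the barrier in this pair?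

In this pair the lower barrier in electronic energy above the separated molecules at ωB97M-V/def2-TZVP//B3LYP-D3(BJ)/def2-SVP in the gas phase goes with the shorter N7-C4 distance at the transition state.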